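The forecaster thought first of a cycloaddition in which a three-atom unit adds across an alkene. The drawn structures show what has to happen. A chain of two nitrogen atoms and one oxygen atom meets the terminal double bond of an acrylic ester that carries a phenoxy group. In the labelled reaction `[N-:4]=[N+:9]=[O:1].O=C(Oc1ccccc1)[CH:6]=[CH2:3]>>O=C(Oc1ccccc1)[C@H:6]1[N:4]=[N:9][O:1][CH2:3]1`, O1-C3 forms and N4-C6 forms, and the product `O=C(Oc1ccccc1)[C@@H:6]1[CH2:3][O:1][N:9]=[N:4]1` holds a ring of five atoms as drawn. To fix the names, partner A is `[N-:4]=[N+:9]=[O:1]`, which bears O1, N4 and N9, and partner B is `[CH2:3]=[CH:6]C(=O)Oc1ccccc1`, which bears C3 and C6. C6 is the alkene carbon that bears the ester group, and C3 is the methylene end.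

On the barrier, the forecaster reasoned that the three-atom chain would resist bending out of its linear shape, since a very stable nitrogen-nitrogen unit is built into it. It reasoned further that the orbitals of the chain should pair poorly with those of the alkene. The ester group was thought to help somewhat by bringing down the empty orbital of the alkene. The forecaster argued that conjugation between ester and alkene would be partly given up as the carbons pyramidalise, which should add to the cost. A barrier above those of the commoner cycloadditions of this family was therefore expected.

On the geometry, the forecaster judged the terminal nitrogen to be the more nucleophilic and more diffuse end of the chain, but was probably mistaken on the first count, since the oxygen is usually the more nucleophilic end of this molecule. It expected the nitrogen-carbon contact to be the tighter of the two and the oxygen-carbon contact to be the longer. On the same premise, the forecaster assumed that oxygen would be the poorer partner for carbon. As to the place of the saddle point on the path, the forecaster reasoned that the heat released would be moderate and that the chain should have to bend a good deal, so that the saddle point was expected midway.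

The optimised saddle point has the ester carbonyl group s-cis to the reacting double bond beside it, and its reacting atoms close a ring of five atoms. On the oxygen side it has O1-C3 at 1.96 Å at the transition state. For this contact, the forecast of 2.35 Å for O1-C3 came out 0.39 Å too long. On the nitrogen side the same structure has N4-C6 at 2.06 Å. The forecast of 2.15 Å for N4-C6 came out 0.09 Å too long, which counts as a hit. But the guess that the nitrogen-carbon contact would be the tighter of the two did not hold.

How far the bonding has come is a matter of bond orders, and the charges are IAO charges and the bond orders are of Wiberg's kind, in the IAO basis, at B3LYP-D3(BJ)/def2-SVP. By this count, the bond order of O1-C3 at the transition state, 0.41, and that of N4-C6, 0.41, are about the same. Within the chain and the alkene, the analysis finds an N4-N9 bond order of 2.12 at the transition state and a C3-C6 bond order of 1.43. Across the forming pair, the two forming bonds have made 44% of their change in bond order on average. With regard to the place along the path, the blind forecast that the transition state would be central holds: this is a central transition state.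

The energies come next, and what follows is enthalpy at ωB97M-V/def2-TZVP on geometries from B3LYP-D3(BJ)/def2-SVP in the gas phase wherever nothing else is named, with each barrier counted from the complex of the two partners. Splitting the climb into its parts brings out the cost of reshaping each partner: the 34.6 kcal/mol of electronic energy to distort partner A, the 8.3 kcal/mol of electronic energy to distort partner B and the electronic interaction energy of -19.6 kcal/mol between them add up to the barrier of 23.3 kcal/mol in electronic energy above the separated molecules at B3LYP-D3(BJ)/def2-SVP in the gas phase. Between the two end points of the path the calculation gives a -2.8 kcal/mol reaction energy in enthalpy between the minima at the two ends of the path at ωB97M-V/def2-TZVP//B3LYP-D3(BJ)/def2-SVP in the gas phase. The climb itself comes out as a 30.4 kcal/mol barrier in enthalpy above the complex of the two partners at ωB97M-V/def2-TZVP//B3LYP-D3(BJ)/def2-SVP in the gas phase. Against that value, the blind forecast of 27.0 kcal/mol for the barrier in enthalpy above the complex of the two partners at ωB97M-V/def2-TZVP//B3LYP-D3(BJ)/def2-SVP in the gas phase came out 3.4 kcal/mol too low.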